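Which bonds are new and which are gone between the two sides of this step, and between which atoms? The left side holds `C1CO[B:8]([CH2:2][CH:5]=[CH2:7])O1`, a cyclic allylboronate ester: boron B8 stands in a five-membered ring and carries the methylene carbon C2, which is bonded to C5, and C5 is double-bonded to the terminal methylene carbon C7. Beside it stands `C[CH:9]=[O:6]`, acetaldehyde, whose carbonyl carbon C9 bears a methyl group and a hydrogen and is double-bonded to O6. The right side holds a single molecule, `C[C@@H:9]([CH2:7][CH:5]=[CH2:2])[O:6][B:8]1OCCO1`. As drawn, from left to right, this step is an allylboration of an aldehyde. Two bonds are new on the product side: C7-C9, between the terminal alkene carbon of the boron compound and the carbonyl carbon, and B8-O6, between boron and the carbonyl oxygen. One bond is gone: C2-B8. In the three-carbon chain, C5-C2 rises to a double bond and C7-C5 drops to a single bond. O6-C9 drops to a single bond as well. C2 is now the terminal methylene carbon of the alkene. The product is a cyclic borate ester: B8 ends with three oxygen atoms, O6 among them. C9 ends as a stereocentre, drawn in one configuration. Everything here is at B3LYP-D3(BJ)/def2-SVP in the gas phase, the geometries and harmonic frequencies too; the two reaction energies told here are taken between the separate, relaxed molecules of the two sides, as the product side's energy less the reactant side's; throughout this class two molecules become one. This step's reaction energy is -43.6 kcal/mol in electronic energy and -39.2 kcal/mol with zero-point energy: a correction of +4.4 kcal/mol. Zero-point energy is what vibrations hold even at absolute zero; where two molecules join, part of their translation and rotation turns into new vibrations, which add to the product side's zero-point energy. Across all classes, over 22,029 computed steps in which two molecules become one (none larger than 28 non-hydrogen atoms), the median of the corrections is +4.5 kcal/mol and four in five fall between +3.4 kcal/mol and +5.6 kcal/mol; where no class is known, add 4.5 kcal/mol to the electronic reaction energy and keep a margin of 1.1 kcal/mol. That count is mostly of cycloadditions, though, and a whole class of any kind can lie outside its margin. Among 98 counted steps of this class the median correction is +4.0 kcal/mol; +3.3 kcal/mol to +4.6 kcal/mol holds four in five; the step told here stands inside that range. To estimate the reaction energy with zero-point energy of a further step of this class, add 4.0 kcal/mol to its electronic reaction energy and allow 0.7 kcal/mol, as far as that range reaches from the median; it is the correction's spread that the margin measures: how accurate the reaction energy is at this level is another matter. For this step the coarser estimate is -39.1 kcal/mol, the computed value -39.2 kcal/mol: 0.1 kcal/mol away, inside the coarser rule's margin of 1.1 kcal/mol. With the class's median instead, -43.6 kcal/mol plus 4.0 kcal/mol makes -39.6 kcal/mol, 0.4 kcal/mol away from the computed -39.2 kcal/mol, inside the class's margin of 0.7 kcal/mol; on this step the rule by the count of molecules is the closer of the two.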